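`ClC1(Cl)[C@:2]([C:6]([NH:4][c:7]2[n:5]nc(s2)C(F)(F)F)=[O:3])(C1)C(C)C`

Begin with the bond C6-N4, the axis of this motion. At one end sits the carbonyl carbon C6, which carries O3 and C2; at the other sits the nitrogen N4, which carries H4 and C7.

`ClC1(Cl)[C@:2]([C:6]([NH:4][c:7]2[n:5]nc(s2)C(F)(F)F)=[O:3])(C1)C(C)C`

The step is a rotation about the bond from carbon to nitrogen in an N-aryl amide. Now look at what hangs on each end. C2 belongs to a three-membered ring and also bears an isopropyl group, while a neighbouring ring carbon holds two chlorine atoms. C7 belongs to a five-membered aromatic ring containing sulfur, N5 and one further nitrogen, and the carbon across that ring bears a trifluoromethyl group. Picture the carbonyl half held in place while the nitrogen half swings around the axis. Keep your eye on O3, H4 and C7.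

The origin of both geometries and energies is a neural network potential, OrbMol v2. Which neighbour of N4 shares the side of O3? The side of O3 is held by C7 before the turn and by H4 after the turn. At the transition state the dihedral angle O3-C6-N4-H4 comes to 34°; it is about 175° before the turn and about 0° after the turn. Before the turn the torsion O3-C6-N4-C7 is about 5°, at the saddle point -99°, after the turn about 170°.

Does the axis itself stay the same? C6-N4 passes from 1.37 Å before the turn to 1.43 Å at the saddle point and to 1.40 Å after the turn. C6-C2 stays at 1.51 Å throughout. C6-O3 goes from 1.21 Å through 1.20 Å in the transition structure to 1.21 Å.

What happens to the shape at N4? The sum of the three bond angles at N4 reads about 345° at the transition state, against 359° before the turn and 359° after the turn.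

And what about the five-membered ring on N4? The group joined through N4-C7 turns as well, and the departure from flat about N4-C7 passes from about 5° through about 20° in the transition structure to about 15°.

What, then, does the whole turn cost you? The measure is gas-phase electronic energy, from the starting form, where nothing else is named. The molecule pays with a climb of 22.3 kcal/mol in electronic energy to the saddle point and a barrier of 22.5 kcal/mol in free energy (298 K, one atmosphere, Grimme's treatment of low modes). The barrier comes from one initial conformer. Where does the turn leave you? The second minimum sits 9.2 kcal/mol above the first in electronic energy. In free energy at 298 K the end lies at 9.5 kcal/mol against the start. OrbMol v2 mimics ωB97M-V in def2-TZVPD. Once at the second minimum, the molecule faces a barrier of 13.1 kcal/mol in electronic energy for the way back. Just one of the two ways over the top was followed.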